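`c1ccc([C:5]#[N+:3][CH2-:6])cc1.FC(F)(F)C[C:9]#[CH:7]>>FC(F)(F)C[C:9]1=[CH:7][C:5](c2ccccc2)=[N:3][CH2:6]1`

`c1ccc([C:5]#[N+:3][CH2-:6])cc1.c1cc(C[C:9]#[CH:7])co1>>c1ccc([C:5]2=[N:3][CH2:6][C:9](Cc3ccoc3)=[CH:7]2)cc1`

Each of the two reactions drawn here, read from left to right, is a 1,3-dipolar cycloaddition of a nitrile ylide to an alkyne.

Common to both reactions is the nitrile ylide `[CH2-:6][N+:3]#[C:5]c1ccccc1`, in which C5 carries a phenyl ring and is bonded to N3, and N3 is bonded to the methylene carbon C6; the formal positive charge is drawn on N3 and the formal negative charge on C6. Common as well is the reacting part of the partner: a terminal alkyne, with hydrogen on C7 and a methylene carbon on C9. Two bonds form in each reaction: C5-C7, from the phenyl-bearing carbon to the terminal alkyne carbon, and C6-C9, from the methylene end of the ylide to the internal alkyne carbon. No bond breaks as drawn. The C7-C9 triple bond of the alkyne is drawn as a double bond in the product, and so is the C5-N3 triple bond of the ylide.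

The one group that differs stands on the methylene carbon attached to C9. In the trifluoromethyl member the partner is `[CH:7]#[C:9]CC(F)(F)F`, which bears a trifluoromethyl group there; in the 3-furyl member it is `[CH:7]#[C:9]Cc1ccoc1`, which bears a 3-furyl group there. In both, that methylene carbon separates the group from C9, and the group is bonded to neither of the atoms that gain a bond.

The products, `FC(F)(F)C[C:9]1=[CH:7][C:5](c2ccccc2)=[N:3][CH2:6]1` and `[CH:7]1=[C:9](Cc2ccoc2)[CH2:6][N:3]=[C:5]1c1ccccc1`, are five-membered rings containing one nitrogen atom. In each, the phenyl ring stands on C5, C6 is a ring methylene, the varied side chain stands on C9, and a carbon-nitrogen double bond lies at C5.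

The geometries come from B3LYP-D3(BJ)/def2-SVP for both levels; electronic energy and the gas phase apply to every barrier here; the two barriers have the same kind of zero: the separated molecules; which barrier is the lower is said only for gaps over 1.0 kcal/mol. At B3LYP-D3(BJ)/def2-SVP, the trifluoromethyl member has a barrier of 4.6 kcal/mol and the 3-furyl member one of 6.3 kcal/mol: the two lie 1.7 kcal/mol apart, and the trifluoromethyl member has the lower barrier. The trifluoromethyl member comes to a barrier of 6.1 kcal/mol at B3LYP-D3(BJ)/def2-TZVP, the 3-furyl member to one of 7.8 kcal/mol; between the two lies a gap of 1.7 kcal/mol, the trifluoromethyl member being the lower. From B3LYP-D3(BJ)/def2-SVP to B3LYP-D3(BJ)/def2-TZVP the trifluoromethyl member's barrier moves by +1.5 kcal/mol and the 3-furyl member's by +1.5 kcal/mol; the gap, the 3-furyl member's barrier less the trifluoromethyl member's, stays at +1.7 kcal/mol: unchanged to the tenth. With 242 pairs of 245 reactions of this class counted, the sizes of the moves have these medians: 1.6 kcal/mol for a barrier, 0.2 kcal/mol for a gap; for eight of ten gaps the move is 0.6 kcal/mol or less; 167 of the pairs have a gap that is called at B3LYP-D3(BJ)/def2-SVP: at B3LYP-D3(BJ)/def2-TZVP the order is kept in 149 of these, turned round in none and too close to call in 18; this pair is one of those counted. With a further pair of the class in view, the gap at B3LYP-D3(BJ)/def2-TZVP is usually found within 0.6 kcal/mol of the gap at B3LYP-D3(BJ)/def2-SVP; a barrier by itself moves by 1.6 kcal/mol in the median, at least twice as far as a gap (0.2 kcal/mol); what is counted is what the change of level does to a pair's gap, not the error of either level. Here the gap moves by 0.0 kcal/mol, which is within the allowance of 0.6 kcal/mol; and the order stands: the lower barrier is the trifluoromethyl member's at B3LYP-D3(BJ)/def2-SVP and at B3LYP-D3(BJ)/def2-TZVP.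

How often such an estimate holds was counted on some computed cases of the class; for further cases it may hold less often.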